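Which bonds change in the step `CC(C)(CC#N)[C:8]#[CH:2].C[BH:9]C>>CC(C)(CC#N)[C:8](=[CH2:2])[B:9](C)C`, and what barrier does the step have?

Two bonds have to be made, C8-B9 and C2-H9, and one has to be broken, B9-H9. The step drawn here, read from left to right, is a hydroboration of an alkyne by a free monomeric borane, boron and hydrogen adding to one side over four centres. The alkyne is `[CH:2]#[C:8]C(C)(C)CC#N`. Its triple bond joins C8 and C2. C2 is the chain end and carries one hydrogen. C8 carries no hydrogen; its one substituent is a carbon bearing two methyl groups and a methylene group, and that methylene group bears the cyano group. The borane is `C[BH:9]C`: B9 bears two methyl groups and H9, and it has three bonds in all. In the product, `[CH2:2]=[C:8]([B:9](C)C)C(C)(C)CC#N`, C8-C2 is a double bond, C8 bears B9, and C2 is a methylene end that bears the former H9 beside the hydrogen it had in the alkyne. B9 now bears three carbons and no hydrogen.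

Electronic energies in the gas phase, barriers from the separated molecules; both levels on geometries from B3LYP-D3(BJ)/def2-SVP. This step's barrier reads 10.7 kcal/mol at B3LYP/def2-SVP and 2.5 kcal/mol at B3LYP-D3(BJ)/def2-SVP, a move by -8.2 kcal/mol. Its class, 67 steps computed alike, has a median of -6.1 kcal/mol for that change, with eight of ten from -8.1 kcal/mol to -5.0 kcal/mol: this step lies under the lower end of that span. What carries over to a next step computed alike is the barrier at B3LYP/def2-SVP plus the class's median, with an allowance of 2.0 kcal/mol, as an estimate of the barrier at B3LYP-D3(BJ)/def2-SVP: it held in eight of ten or more of these steps. This step itself: 10.7 kcal/mol at B3LYP/def2-SVP against 2.5 kcal/mol at B3LYP-D3(BJ)/def2-SVP, 8.2 kcal/mol apart; with the median added 4.6 kcal/mol, 2.1 kcal/mol apart: outside the allowance. This step is one of the 67 steps counted.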